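Which bonds have to be made and which broken in `C1CO[B:5]([CH2:2][CH:8]=[CH2:3])O1.CCC[CH:9]=[O:1]>>CCC[C@@H:9]([CH2:3][CH:8]=[CH2:2])[O:1][B:5]1OCCO1`? C3-C9 forms, B5-O1 forms, and C2-B5 breaks. That is two bonds made and one broken, and you can read all three off the labels.

Now look at what each reactant brings. In the boron compound, B5 sits in a ring of five atoms as drawn: boron, two oxygens and two carbons. Its third substituent is an allyl group, joined through C2. C2 carries C8, and C8 is doubly bonded to the terminal carbon C3. In the aldehyde, C9 carries a propyl chain and a hydrogen and is doubly bonded to O1.

What happens to the allyl group? Watch which end goes where. Boron holds C2, yet the carbon that ends up on C9 is C3, the other end of the allyl group. So the allyl group is transposed: C8-C2 rises to a double bond, and C3-C8 drops to a single bond. At the carbonyl group, O1-C9 drops to a single bond, and boron ends up on O1.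

What does the product look like? C9 now carries four different groups: a hydrogen, the propyl chain, O1 and the allyl group through C3, and it is drawn with one configuration. The double bond of the allyl group now lies between C8 and the terminal carbon C2. Boron keeps its ring of five atoms, so all three of its neighbours are oxygen atoms.

How many atoms take part? Follow the path round: C3, C9, O1, B5, C2, C8, and back to C3. At the saddle point these reacting atoms form a ring of six atoms, in the shape of a boat. Each of the six ring bonds is one you have just met.

Each number in a solvent rests on single points at the gas-phase geometries, in electronic energy at B3LYP-D3(BJ)/def2-SVP, and is set against the gas phase; the barrier is counted from the complex of the two partners; up to 0.5 kcal/mol counts as about the same. For this step the calculation finds a barrier of 15.6 kcal/mol in the gas phase. The conductor-like model lowers the barrier by 1.0 kcal/mol in acetonitrile and lowers it by 0.5 kcal/mol in toluene: the second counts as about the same as in the gas phase. SMD lowers the barrier by 1.0 kcal/mol in acetonitrile and lowers it by 0.4 kcal/mol in toluene: the second counts as about the same as in the gas phase. Which of the two continuum models is used, the conductor-like one or SMD, moves the barrier by no more than 0.5 kcal/mol for either solvent. The charges are IAO charges. The labelled atoms, as drawn, are C2, C3 and C8 of the allyl group, B5 of the boron ring, and C9 and O1 of the carbonyl group, and at them C3-C9 forms, B5-O1 forms, C2-B5 breaks, C8-C2 rises to a double bond, C3-C8 drops to a single bond, and O1-C9 drops to a single bond. The labelled atoms bear 0.24 e less charge, whatever its sign, at the transition state than at the reactant end of the path. In every 100 steps computed alike whose labelled atoms bear over 0.10 e less charge, signs aside, at the transition state, acetonitrile in the conductor-like model lowers the barrier in 31, raises it in 34 and leaves it about the same in 35: this step belongs to the 31 with the lower barrier; in SMD acetonitrile lowers this step's barrier.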